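`C[CH:9]([C:4](=O)[C:2]#N)[C:3](=O)O`

Which atoms make up the ring in which the bonds change? At the saddle point the reacting atoms C9, C4, C2 and C3 form a ring of four atoms, and the reaction as drawn is `C[CH:9]([C:4](=O)[C:2]#N)[C:3](=O)O>>C[CH:9]=[C:4]=O.N#[C:2][C:3](=O)O`. The steps of one class all share one pattern of changing bonds between the same elements; in this step a carbon-carbon bond forms, two carbon-carbon bonds break and a carbon-carbon single bond becomes a double bond; the members are steps that start from one molecule, taken from two public data sets and computed anew. Membership goes by the changing bonds and by which of them share an atom, not by what else the molecule bears; the largest member has 10 non-hydrogen atoms.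

What does the starting molecule carry at these atoms? It is `C[CH:9]([C:4](=O)[C:2]#N)[C:3](=O)O`. C9 bears a methyl group, one hydrogen and the two carbonyl carbons C3 and C4. C3 is the carbon of a carboxylic acid group, with a doubly bonded oxygen and a hydroxyl group. C4 is a carbonyl carbon with a doubly bonded oxygen, and its other neighbour is C2, the carbon of the cyano group, triply bonded to nitrogen.

Which bonds change? C9-C3 breaks and C4-C2 breaks. C3-C2 forms, a new bond between the acid carbon and the cyano carbon. C9-C4 rises to a double bond.

What is new in the products? The step ends in two molecules. One is methylketene, `C[CH:9]=[C:4]=O`, in which C4 now bears two double bonds, one to C9 and one to oxygen, and C9 bears only the methyl group, its hydrogen and C4. The other is cyanoformic acid, `N#[C:2][C:3](=O)O`, in which C3 now bears the cyano carbon C2 in the place of C9.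

One level throughout, B3LYP-D3(BJ)/def2-SVP, geometries and harmonic frequencies included; 298.15 K, an ideal gas at 1 atm; in this class one molecule passes through the saddle point; each barrier is taken from the minimum at the reactant end of the path. A Gibbs free energy of activation adds to the electronic barrier the changes in zero-point energy, thermal enthalpy and, times minus the temperature, entropy. This step's barrier goes from 71.9 kcal/mol in electronic energy to 69.4 kcal/mol in free energy: by -2.5 kcal/mol. Over 406 counted steps of the class: a median correction of -2.1 kcal/mol, -3.5 kcal/mol to -1.0 kcal/mol for four in five; this step's correction lies inside that range. The rule to carry over: electronic barrier less 2.1 kcal/mol gives the barrier in free energy, within 1.4 kcal/mol for at least four in five counted steps. For this step the median correction gives 69.8 kcal/mol, the computed barrier 69.4 kcal/mol: a gap of 0.4 kcal/mol, inside the margin.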